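Question: how high is the barrier of the step `C[C:1](N[N:4](N)[CH:2]=O)=[O:6]>>C[C:1]1([O:6][CH:2]=O)N[N:4]1N`, and how does the number move when the level of theory is changed on the same set of optimised structures?

Answer. The bonds change in a ring of four atoms at the saddle point, made up of C1, O6, C2 and N4. In the reactant `C[C:1](=[O:6])N[N:4](N)[CH:2]=O` the acetyl carbon C1 carries the carbonyl oxygen O6, and the formyl carbon C2 sits on the nitrogen N4, which also bears an amino group. Going to the product `C[C:1]1([O:6][CH:2]=O)N[N:4]1N`, N4-C1 forms, and a three-membered ring of C1 and two nitrogen atoms appears in the product. C2-O6 forms and N4-C2 breaks, so the formyl group moves from nitrogen to oxygen. C1-O6 drops to a single bond.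

How high does such a reorganisation lie, and what does the product cost against the reactant? For the convention, the level is B3LYP-D3(BJ)/def2-SVP in the gas phase and the energies are given in electronic energy, unless something else is named; a barrier is counted from the minimum at the reactant end of the path. The calculation gives a 76.5 kcal/mol barrier in electronic energy above the minimum at the reactant end of the path at B3LYP-D3(BJ)/def2-SVP in the gas phase. For the two ends of the path it gives a reaction energy of 41.9 kcal/mol in electronic energy between the minima at the two ends of the path at B3LYP-D3(BJ)/def2-SVP in the gas phase.

What happens on the same structures when the functional is taken without its added term? The calculation gives a 76.9 kcal/mol barrier in electronic energy above the minimum at the reactant end of the path at B3LYP/def2-SVP//B3LYP-D3(BJ)/def2-SVP in the gas phase, and going from B3LYP-D3(BJ)/def2-SVP to B3LYP/def2-SVP//B3LYP-D3(BJ)/def2-SVP, in electronic energy in the gas phase, moves the barrier, counted from the minimum at the reactant end of the path, by 0.5 kcal/mol, which counts as about the same. The product then comes out with a reaction energy of 42.2 kcal/mol in electronic energy between the minima at the two ends of the path at B3LYP/def2-SVP//B3LYP-D3(BJ)/def2-SVP in the gas phase.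

Next comes a different functional with a different basis set. The calculation gives a 71.1 kcal/mol barrier in electronic energy above the minimum at the reactant end of the path at M06-2X/def2-TZVP//B3LYP-D3(BJ)/def2-SVP in the gas phase, beside a reaction energy of 33.7 kcal/mol in electronic energy between the minima at the two ends of the path at M06-2X/def2-TZVP//B3LYP-D3(BJ)/def2-SVP in the gas phase. Against the level of the geometry, going from B3LYP-D3(BJ)/def2-SVP to M06-2X/def2-TZVP//B3LYP-D3(BJ)/def2-SVP, in electronic energy in the gas phase, lowers the barrier, counted from the minimum at the reactant end of the path, by 5.4 kcal/mol.

The remaining functional uses that same basis set. Here the calculation gives a 71.3 kcal/mol barrier in electronic energy above the minimum at the reactant end of the path at ωB97M-V/def2-TZVP//B3LYP-D3(BJ)/def2-SVP in the gas phase, beside a reaction energy of 35.2 kcal/mol in electronic energy between the minima at the two ends of the path at ωB97M-V/def2-TZVP//B3LYP-D3(BJ)/def2-SVP in the gas phase. Against the level of the geometry, going from B3LYP-D3(BJ)/def2-SVP to ωB97M-V/def2-TZVP//B3LYP-D3(BJ)/def2-SVP, in electronic energy in the gas phase, lowers the barrier, counted from the minimum at the reactant end of the path, by 5.2 kcal/mol.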